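`COC[C:7]1=[CH:1][CH:6]=[CH:9][C@H:4]1[B:5](C)C`

A: Start with what hangs on the ring. It is a five-membered carbon ring with two double bonds, and C4 is its one carbon with four single bonds: it carries a hydrogen and, through B5, a dimethylboryl group.

B: And the ring neighbours of C4?

A: They are C7 and C9. C7 carries the methoxymethyl group and has its double bond to C1. C9 carries a hydrogen and has its double bond to C6. C1 and C6 each carry a hydrogen, and a single bond joins them.

B: Write out the step.

A: Drawn with its labels, the step is `COC[C:7]1=[CH:1][CH:6]=[CH:9][C@H:4]1[B:5](C)C>>COC[C:7]1=[CH:4][C@H:9]([B:5](C)C)[CH:6]=[CH:1]1`.

B: Where does boron stand in the product?

A: On C9, the ring neighbour of C4. B5-C9 forms and B5-C4 breaks, so the boryl group passes from one ring carbon to the adjacent one.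

B: Does any hydrogen change places?

A: None does. C4 and C9 each carry one hydrogen on both sides of the arrow, and so do C1 and C6.

B: Then the double bonds have to answer for the change at C4 and C9.

A: They do. C4-C7 rises to a double bond, and C6-C1 rises to a double bond. C9-C6 drops to a single bond, and C1-C7 drops to a single bond.

B: What about the methoxymethyl group?

A: It stays on C7 with its own bonds as drawn. Its oxygen is joined to a methyl carbon and a methylene carbon, and B5 has no bond to that oxygen on either side of the arrow.

B: So the product is an isomer of the reactant, again a five-membered ring with two double bonds, and neither side bears a formal charge.

A: Yes, and in the product C4 lies between the boron-bearing carbon and C7.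

B: No structure was relaxed in a solvent: each number there rests on single points at the gas-phase geometries and is set against the gas phase; energies are electronic, at B3LYP-D3(BJ)/def2-SVP, the barrier counted from the minimum at the reactant end of the path; 0.5 kcal/mol or less counts as about the same.

A: The calculation finds a barrier of 4.4 kcal/mol in the gas phase.

B: In the conductor-like model acetonitrile leaves the barrier unchanged to the tenth of a kcal/mol and toluene leaves it unchanged to the tenth of a kcal/mol: both count as about the same as in the gas phase.

A: In SMD acetonitrile lowers the barrier by 0.1 kcal/mol and toluene lowers it by 0.2 kcal/mol: both count as about the same as in the gas phase.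

B: For each solvent the two continuum models, the conductor-like one and SMD, give barriers within 0.5 kcal/mol of each other.

A: Charges are IAO charges.

B: The labelled atoms are B5 and the ring carbons C1, C4, C6, C7 and C9: B5-C9 forms, B5-C4 breaks, C4-C7 and C6-C1 rise to double bonds, and C9-C6 and C1-C7 drop to single bonds.

A: At the transition state the labelled atoms bear about as much charge, signs aside, as at the reactant end of the path.

B: Take 100 steps computed alike whose labelled atoms bear about as much charge, signs aside, at the transition state: acetonitrile in the conductor-like model lowers the barrier in 46 of them, leaves it about the same in 36 and raises it in 18; this step is among the 36 with about the same barrier; in SMD acetonitrile leaves this step's barrier about the same.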